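`O=[S:6]1(=O)[CH2:7][CH:8]=[C:9](C2CC2)[C@@H:2]1c1ccccc1>>O=[S:6]=O.c1ccc(/[CH:2]=[C:9](/C2CC2)[CH:8]=[CH2:7])cc1`

`O=[S:6]1(=O)[CH2:7][CH:8]=[C:9](c2ncco2)[C@@H:2]1c1ccccc1>>O=[S:6]=O.c1ccc(/[CH:2]=[C:9](/c2ncco2)[CH:8]=[CH2:7])cc1`

As drawn, from left to right, either reaction is a cheletropic loss of sulfur dioxide from a 3-sulfolene to a diene.

The single change between the two structures is the group on C9: the cyclopropyl member carries a saturated ring of three carbon atoms there, and the oxazol-2-yl member carries a five-membered ring of one oxygen, one nitrogen and three carbon atoms, attached through the carbon that stands between oxygen and nitrogen. All else in the two drawings is identical. Each reactant is built on a five-membered ring of one sulfur and four carbon atoms. S6 bears two oxygen atoms as a sulfone and is bonded to C7 and C2. C7 is a methylene carbon, C8 and C9 share the ring double bond, and C2 is a stereocentre bearing a phenyl group and one hydrogen.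

In both reactions, C7-S6 and C2-S6 break, and no new connection between atoms forms. C7-C8 rises to a double bond, C9-C2 rises to a double bond, and C8-C9 drops to a single bond. The changed group therefore sits on an atom that keeps all its neighbours while its bonds change order, directly next to C2, which loses its bond to S6. The products are sulfur dioxide, made up of S6 and its two oxygen atoms, and an open-chain diene with C7 as its methylene end, the phenyl group on C2 and the varied group on C9.

The numbers compared are barriers at B3LYP-D3(BJ)/def2-SVP in the gas phase; no lower barrier is named where the two lie within 1.0 kcal/mol; each structure is optimised at B3LYP-D3(BJ)/def2-SVP, and the harmonic frequencies are computed on it at the same level; a barrier means, for both members, the height above the reactant at its lowest located minimum; the free energies are for 298.15 K, each molecule taken as an ideal gas at 1 atm.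

In electronic energy one finds a barrier of 20.8 kcal/mol for the cyclopropyl member and of 19.1 kcal/mol for the oxazol-2-yl member, a gap of 1.7 kcal/mol with the oxazol-2-yl member as the lower.

The cyclopropyl member's barrier stands at 18.6 kcal/mol and the oxazol-2-yl member's at 16.9 kcal/mol in free energy: the two lie 1.7 kcal/mol apart, and the oxazol-2-yl member has the lower barrier.

The barriers move by -2.2 kcal/mol for the cyclopropyl member and by -2.2 kcal/mol for the oxazol-2-yl member between electronic energy and free energy: taken as the oxazol-2-yl member's barrier less the cyclopropyl member's, the gap is -1.7 kcal/mol before the change and after, no move to the tenth.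

Across 397 counted pairs of 293 reactions in this class, the median size of a barrier's move is 2.5 kcal/mol, that of a gap's move 0.4 kcal/mol; 1.2 kcal/mol or less holds for eight of ten gaps; counted over the 225 pairs whose gap is called in electronic energy: the same order in free energy in 179, the other order in none, too close to call in 46; this pair is among those counted.

When a further pair of the class is taken up, carry the gap over from electronic energy to free energy unchanged and allow 1.2 kcal/mol, which covers eight cases of ten; a barrier by itself moves by 2.5 kcal/mol in the median, at least twice as far as a gap (0.4 kcal/mol); these numbers leave aside how near the harmonic treatment comes to the truth.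

For this pair the gap's move is 0.0 kcal/mol: within the 1.2 kcal/mol of eight in ten; and the order stands: the lower barrier is the oxazol-2-yl member's in electronic energy and in free energy.

How often such an estimate holds was counted on some computed cases of the class; for further cases it may hold less often.

On the same geometries the more reliable ωB97M-V/def2-TZVP gives electronic barriers of 35.7 kcal/mol for the cyclopropyl member and 34.0 kcal/mol for the oxazol-2-yl member.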